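The question is which bonds change in the step `C/[C:8](CC#N)=[S+:1]\[O-:9].FC(F)(F)[C:6]#[C:2]C(F)(F)F>>C[C@@:8]1(CC#N)[S:1][O:9][C:2](C(F)(F)F)=[C:6]1C(F)(F)F`, and where its barrier stands within its class. In the first molecule, C8 carries a methyl group and a cyanomethyl group and is double-bonded to S1, which bears a formal positive charge; S1 is joined to O9, which bears a formal negative charge. In the second molecule, C6 and C2 are the two ends of a triple bond, and each carries a trifluoromethyl group. As drawn, from left to right, this step is a 1,3-dipolar cycloaddition of a sulfine (a thiocarbonyl oxide) to an alkyne. This sulfine has two forms, and this step starts from the one with the larger group on carbon across from the oxygen; its barrier and reaction energy count from that form alone. Two bonds form: C8-C6 joins the sulfine carbon to one alkyne carbon, and O9-C2 joins the sulfine oxygen to the other. C8-S1 drops to a single bond. C6-C2, drawn triple in the alkyne, is drawn double in the product. The product carries no formal charge on S1 or O9. It is a ring of five atoms, with C8, S1, O9, C2 and C6 in that order. C8 is now a ring carbon with four single bonds, to S1, C6, the methyl group and the cyanomethyl group, and the drawing gives this stereocentre one configuration. C2 bears O9 and one trifluoromethyl group, and C6 bears C8 and the other. One level serves throughout, B3LYP-D3(BJ)/def2-SVP, and the energies are electronic; no structure was relaxed in a solvent model: each such model acts on the gas-phase geometries as they are; each barrier stands above the separated molecules. This step's barrier is 6.8 kcal/mol in the gas phase and 7.8 kcal/mol in a conductor-like polarizable continuum model of toluene; the shift with the change of medium is +1.0 kcal/mol. Taking the 695 counted steps of the class together, the shifts centre on a median of +1.7 kcal/mol, with eight of ten inside +0.9 kcal/mol to +2.3 kcal/mol; this step is one of the counted; it lies within that span. With a further step of the class in view, to get the barrier in the conductor-like model of toluene, add 1.7 kcal/mol to the one in the gas phase, the margin being 0.8 kcal/mol, the farthest that the span runs from its median; the margin takes up the spread of the shift: how near a continuum model comes to a real solvent is another matter. For the step at hand, 6.8 kcal/mol plus 1.7 kcal/mol gives 8.5 kcal/mol, while the conductor-like model of toluene gives 7.8 kcal/mol; the two lie 0.7 kcal/mol apart, inside the margin; without the 1.7 kcal/mol of the rule the gap is 1.0 kcal/mol. The def2-SVP basis is too small for the bonds of oxidised sulfur. This step's gas-phase barrier is better taken from ωB97M-V/def2-TZVP, which on the same geometries gives 16.9 kcal/mol.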